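In `CC(C)(C)[S-:7]` the sulfur S7 bears the formal negative charge and sits on a tert-butyl group. In `C=C[CH2:5][Br:4]` the carbon C5 is a methylene group that carries the bromine Br4, and its other neighbour is a vinyl group. The products are the thioether `C=C[CH2:5][S:7]C(C)(C)C` and free bromide, so S7-C5 forms and C5-Br4 breaks in the same step.

How high would the climb be, judged from the drawings alone? The forecaster reasoned that a soft, polarizable thiolate should pair well with a soft carbon that bears a good leaving group. It reasoned that the tert-butyl group is one bond removed from the attacking atom and would cost little. The forecaster thought that backside attack on a primary carbon should be open, and that the neighbouring vinyl group would stabilise the transition state by conjugation. It expected an easy step, though the polar medium should weaken the attraction that draws the partners into a complex.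

And the energy of the whole reaction? The forecaster argued that the new bond to sulfur should be stronger than the bond to bromine that is given up. It thought that the charge would be better accommodated on a large halide.

Now a convention is needed: the level is ωB97M-V/def2-TZVP//B3LYP-D3(BJ)/ma-def2-SVP (with p functions on hydrogen) in a conductor-like polarizable continuum model of acetonitrile and the energies are given in electronic energy, unless something else is named; a barrier is counted from the separated molecules; the geometries were optimised in that medium too. For this saddle point the calculation gives a barrier of 6.4 kcal/mol in electronic energy above the separated molecules at ωB97M-V/def2-TZVP//B3LYP-D3(BJ)/ma-def2-SVP (with p functions on hydrogen) in a conductor-like polarizable continuum model of acetonitrile. On the climb: the blind forecast of 12.0 kcal/mol for the barrier in electronic energy above the separated molecules at ωB97M-V/def2-TZVP//B3LYP-D3(BJ)/ma-def2-SVP (with p functions on hydrogen) in a conductor-like polarizable continuum model of acetonitrile came out 5.6 kcal/mol too high.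

The energy of the products comes out as a reaction energy of -39.6 kcal/mol in electronic energy between the separate, relaxed molecules of the two sides at ωB97M-V/def2-TZVP//B3LYP-D3(BJ)/ma-def2-SVP (with p functions on hydrogen) in a conductor-like polarizable continuum model of acetonitrile. The blind forecast of -22.0 kcal/mol for the reaction energy in electronic energy between the separate, relaxed molecules of the two sides at ωB97M-V/def2-TZVP//B3LYP-D3(BJ)/ma-def2-SVP (with p functions on hydrogen) in a conductor-like polarizable continuum model of acetonitrile came out 17.6 kcal/mol too high.

What becomes of the barrier when the kind of energy changes? With vibrations at rest included, going from electronic energy to electronic energy with zero-point energy at B3LYP-D3(BJ)/ma-def2-SVP (with p functions on hydrogen) in a conductor-like polarizable continuum model of acetonitrile moves the barrier, counted from the separated molecules, by 0.1 kcal/mol, which counts as about the same. The enthalpy of activation is the difference in heat content between the transition state and the starting point, thermal terms included. For that step, going from electronic energy to enthalpy at B3LYP-D3(BJ)/ma-def2-SVP (with p functions on hydrogen) in a conductor-like polarizable continuum model of acetonitrile moves the barrier, counted from the separated molecules, by 0.3 kcal/mol, which counts as about the same. The free energy is a different matter: the same saddle point stands at a barrier of 15.7 kcal/mol in free energy (harmonic, 1 atm) above the separated molecules at ωB97M-V/def2-TZVP//B3LYP-D3(BJ)/ma-def2-SVP (with p functions on hydrogen) in a conductor-like polarizable continuum model of acetonitrile. Treating the low modes after Grimme leads to a barrier of 17.3 kcal/mol in free energy (low modes after Grimme, 1 atm) above the separated molecules at ωB97M-V/def2-TZVP//B3LYP-D3(BJ)/ma-def2-SVP (with p functions on hydrogen) in a conductor-like polarizable continuum model of acetonitrile. Changing the standard state of that last number yields a barrier of 15.4 kcal/mol in free energy (low modes after Grimme, 1 M) above the separated molecules at ωB97M-V/def2-TZVP//B3LYP-D3(BJ)/ma-def2-SVP (with p functions on hydrogen) in a conductor-like polarizable continuum model of acetonitrile.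

From where is the count taken? The two partners form a complex ahead of the saddle point, and from there the computed value is a barrier of 9.6 kcal/mol in electronic energy above the complex of the two partners at ωB97M-V/def2-TZVP//B3LYP-D3(BJ)/ma-def2-SVP (with p functions on hydrogen) in a conductor-like polarizable continuum model of acetonitrile. In free energy, the optimised structures give a barrier of 10.3 kcal/mol in free energy (harmonic, 1 atm) above the complex of the two partners at ωB97M-V/def2-TZVP//B3LYP-D3(BJ)/ma-def2-SVP (with p functions on hydrogen) in a conductor-like polarizable continuum model of acetonitrile. At the level of the geometries, counted from the complex of the two partners the barrier in electronic energy at B3LYP-D3(BJ)/ma-def2-SVP (with p functions on hydrogen) in a conductor-like polarizable continuum model of acetonitrile is 3.0 kcal/mol higher than counted from the separated molecules. One caution: in a basis of this size each partner borrows the other's basis functions once the two are close, which lowers the complex and the transition state by a few kcal/mol against the separated molecules (basis-set superposition).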